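Which bonds have to change in the four-membered ring of `O=[C:4]1[CH2:1][CH2:2][N:3]1c1ccc(F)cc1`? C1-C4 breaks, and C2-N3 breaks. C1-C2 rises to a double bond, and N3-C4 rises to a double bond. All four of these bonds lie in the ring, and no new pair of atoms is joined.

What comes apart? The ring opens into two molecules. The atoms C4 and N3 stay bonded in `O=[C:4]=[N:3]c1ccc(F)cc1`, with the oxygen on C4 and the fluorophenyl group on N3. The atoms C1 and C2 leave as `C=C`.

As drawn, from left to right, this step is a [2+2] cycloreversion of a beta-lactam to an alkene and an isocyanate.

Where do the structures come from? The saddle point and the minima on both sides were optimised at B3LYP-D3(BJ)/def2-SVP in gas phase. The levels M06-2X/6-311+G(d,p) and PBE0-D3(BJ)/def2-TZVP enter as single points on those geometries.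

Two questions stay open. What does each single-point level do to the barrier of this step? And how high is the barrier at each level? Energies are given in electronic energy at B3LYP-D3(BJ)/def2-SVP in the gas phase, unless something else is named, and a barrier is counted from the reactant at its lowest located minimum.

The shifts settle the first question. Take M06-2X/6-311+G(d,p) first and PBE0-D3(BJ)/def2-TZVP next. Set against B3LYP-D3(BJ)/def2-SVP, M06-2X/6-311+G(d,p)//B3LYP-D3(BJ)/def2-SVP raises the barrier, counted from the reactant at its lowest located minimum, by 2.3 kcal/mol, both in electronic energy in the gas phase. The second single point comes with its own shift. Set against B3LYP-D3(BJ)/def2-SVP, PBE0-D3(BJ)/def2-TZVP//B3LYP-D3(BJ)/def2-SVP raises the barrier, counted from the reactant at its lowest located minimum, by 2.1 kcal/mol, both in electronic energy in the gas phase.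

How high, then, is the saddle point at each level? With the saddle point and the minima on both sides kept as optimised at B3LYP-D3(BJ)/def2-SVP, the barrier in electronic energy above the reactant at its lowest located minimum in the gas phase comes to 58.4 kcal/mol at B3LYP-D3(BJ)/def2-SVP, 60.7 kcal/mol at M06-2X/6-311+G(d,p) and 60.5 kcal/mol at PBE0-D3(BJ)/def2-TZVP.

One question remains: what energy separates the ring from the two product molecules? The calculation gives a reaction energy in electronic energy between the separate, relaxed molecules of the two sides at B3LYP-D3(BJ)/def2-SVP in the gas phase that comes to 20.8 kcal/mol. The next level in the series yields a reaction energy in electronic energy between the separate, relaxed molecules of the two sides at M06-2X/6-311+G(d,p)//B3LYP-D3(BJ)/def2-SVP in the gas phase that comes to 20.4 kcal/mol. The last level in the series yields a reaction energy in electronic energy between the separate, relaxed molecules of the two sides at PBE0-D3(BJ)/def2-TZVP//B3LYP-D3(BJ)/def2-SVP in the gas phase that comes to 24.6 kcal/mol.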